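Start with what sits around the reacting atoms in `CNC(=O)/[CH:4]=[CH:1]/[O:2][CH2:6]/[CH:3]=[CH:9]/C`. C4 carries the methylamide group and is double-bonded to C1, which is attached to the ether oxygen O2. On the other side of O2 comes the methylene C6, then the alkene carbons C3 and C9, and C9 bears a methyl group. To reach `CNC(=O)[C@H:4]([C@@H:9](C)[CH:3]=[CH2:6])[CH:1]=[O:2]`, C4-C9 forms and O2-C6 breaks. C1-O2 rises to a double bond, giving the aldehyde, and C6-C3 rises to a double bond, giving the vinyl end. C4-C1 drops to a single bond and C3-C9 drops to a single bond. The six reacting atoms form a chair-shaped ring at the transition state, with the amide carbonyl group s-cis to the C4-C1 double bond.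

The forecaster reasoned that the amide on C4 and the ether oxygen polarise the vinyl ether. It expected this polarisation to bring the barrier below that of a plain allyl vinyl ether. The methyl group on C9 was expected to cost next to nothing in the chair. For the reaction energy, the forecaster reasoned that trading an alkene and an ether link for a carbonyl group and a new carbon-carbon single bond should release energy. It thought that the loss of conjugation in the reactant would take some of that back.

Now to the energies, where barriers are counted from the reactant at its lowest located minimum; unless something else is named they are given in electronic energy, in the gas phase, at ωB97M-V/def2-TZVP//B3LYP-D3(BJ)/def2-SVP. For this saddle point the calculation finds a barrier in electronic energy above the reactant at its lowest located minimum at ωB97M-V/def2-TZVP//B3LYP-D3(BJ)/def2-SVP in the gas phase that comes to 31.8 kcal/mol. On the height of the climb, the blind forecast of 26.0 kcal/mol for the barrier in electronic energy above the reactant at its lowest located minimum at ωB97M-V/def2-TZVP//B3LYP-D3(BJ)/def2-SVP in the gas phase was 5.8 kcal/mol too low. The blind forecast of -15.0 kcal/mol for the reaction energy in electronic energy between the separate, relaxed molecules of the two sides at ωB97M-V/def2-TZVP//B3LYP-D3(BJ)/def2-SVP in the gas phase was 2.0 kcal/mol too low, which counts as a hit.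

The same saddle point can be quoted in other kinds of energy. Zero-point energy is the vibrational energy that a molecule keeps even at absolute zero. With that term included, going from electronic energy to electronic energy with zero-point energy at B3LYP-D3(BJ)/def2-SVP in the gas phase lowers the barrier, counted from the reactant at its lowest located minimum, by 1.5 kcal/mol. Going from electronic energy to enthalpy at B3LYP-D3(BJ)/def2-SVP in the gas phase lowers the barrier, counted from the reactant at its lowest located minimum, by 1.9 kcal/mol. The free-energy figure is a barrier in free energy (harmonic, 1 M) above the reactant at its lowest located minimum at ωB97M-V/def2-TZVP//B3LYP-D3(BJ)/def2-SVP in the gas phase that comes to 31.7 kcal/mol. Treating the low modes after Grimme leads to a barrier in free energy (low modes after Grimme, 1 M) above the reactant at its lowest located minimum at ωB97M-V/def2-TZVP//B3LYP-D3(BJ)/def2-SVP in the gas phase that comes to 31.2 kcal/mol.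

There is also a second starting point for the count, with a barrier in electronic energy above the minimum at the reactant end of the path at ωB97M-V/def2-TZVP//B3LYP-D3(BJ)/def2-SVP in the gas phase that comes to 31.6 kcal/mol.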